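`O=c1o[cH:7][c:4](-c2ccccc2)[cH:2][cH:3]1.FC(F)(F)[C:8]#[CH:5]`

What happens to the barrier, and to the two new bonds at the transition state, when the trifluoromethyl group on C8 of the alkyne is exchanged for a methoxy group?

The trifluoromethyl member is drawn as `O=c1o[cH:7][c:4](-c2ccccc2)[cH:2][cH:3]1.FC(F)(F)[C:8]#[CH:5]>>O=C1O[C@@H:7]2[C:4](c3ccccc3)=[CH:2][C@H:3]1[CH:5]=[C:8]2C(F)(F)F`, and the methoxy member as `O=c1o[cH:7][c:4](-c2ccccc2)[cH:2][cH:3]1.CO[C:8]#[CH:5]>>CO[C:8]1=[CH:5][C@@H:3]2C(=O)O[C@H:7]1[C:4](c1ccccc1)=[CH:2]2`. Their common partner, `O=c1[cH:3][cH:2][c:4](-c2ccccc2)[cH:7]o1`, is a six-membered ring with a phenyl group on C4. This ring reacts at C3 and C7: C3-C5 forms and C7-C8 forms, so a two-carbon bridge spans the ring. The two members differ only in the group on C8, and C8 is itself a reacting atom. It gains the bond to C7, while its neighbour C5, which carries a hydrogen, gains the bond to C3. The varied group therefore stands directly on an atom that gains a bond.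

How high is the barrier with each group? What happens to the bond at C8, and what happens to the bond at C5, one atom further off? How evenly do the two bonds form, and where does the step end?

Unless something else is named, an energy here is an electronic energy at ωB97M-V/def2-TZVP on geometries from B3LYP-D3(BJ)/def2-SVP in the gas phase, and a barrier is counted from the separated molecules. For the barrier itself, going from the trifluoromethyl member to the methoxy member raises the barrier in electronic energy above the separated molecules at ωB97M-V/def2-TZVP//B3LYP-D3(BJ)/def2-SVP in the gas phase by 3.0 kcal/mol, from 17.2 kcal/mol to 20.2 kcal/mol.

Now to each transition state, beginning at the atom that carries the group. The bond at this atom is C7-C8, and the calculation finds that C7-C8 at the transition state of the methoxy member, 2.12 Å, is shorter than that bond at the transition state of the trifluoromethyl member, 2.19 Å. Across the alkyne stands the other new bond: C3-C5 at the transition state of the trifluoromethyl member, 2.31 Å, is shorter than that bond at the transition state of the methoxy member, 2.41 Å. Inside one structure the two distances can also be compared: C7-C8 at the transition state of the trifluoromethyl member, 2.19 Å, is shorter than C3-C5, 2.31 Å. In the methoxy member, C3-C5 at the transition state of the methoxy member, 2.41 Å, is longer than C7-C8, 2.12 Å.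

How far have the bonds come in terms of bond order? The bond orders are of Wiberg's kind, in the IAO basis, at B3LYP-D3(BJ)/def2-SVP. Setting the two members side by side, the mean share of their change in bond order that the two forming bonds have made at the transition state of the trifluoromethyl member, 32%, and that at the transition state of the methoxy member, 31%, are about the same. Within the trifluoromethyl member, C7-C8 and C3-C5 are about equally far along at the transition state of the trifluoromethyl member. On the path as a whole, the transition state is early in both members. As for how evenly the two bonds change, the synchronicity at the transition state of the trifluoromethyl member, 0.94, is larger than that at the transition state of the methoxy member, 0.85.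

The step ends in the bridged products `O=C1O[C@@H:7]2[C:4](c3ccccc3)=[CH:2][C@H:3]1[CH:5]=[C:8]2C(F)(F)F` and `CO[C:8]1=[CH:5][C@H:3]2[CH:2]=[C:4](c3ccccc3)[C@@H:7]1OC2=O`, where the drawn double bonds of the carbon skeleton are C2-C4 and C5-C8. At this end of the step, the reaction energy in electronic energy between the separate, relaxed molecules of the two sides at ωB97M-V/def2-TZVP//B3LYP-D3(BJ)/def2-SVP in the gas phase for the trifluoromethyl member, -48.2 kcal/mol, is higher than that for the methoxy member, -51.4 kcal/mol. A second pair of barriers comes from the method of the geometries: the barrier in electronic energy above the separated molecules at B3LYP-D3(BJ)/def2-SVP in the gas phase for the methoxy member, 15.9 kcal/mol, is higher than that for the trifluoromethyl member, 12.8 kcal/mol.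

Does the barrier go along with the C3-C5 distance at the transition state in this pair?

In this pair the lower barrier in electronic energy above the separated molecules at ωB97M-V/def2-TZVP//B3LYP-D3(BJ)/def2-SVP in the gas phase goes with the shorter C3-C5 distance at the transition state.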